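`C(C)C(CC)Nc1n[c:3]([CH3:5])[c:6]([n:8]c1C)-[c:7]1[c:2](Cl)cc(Cl)c[cH:1]1`
`CN(c1[n:16][c:12](-[n:10]2[c:9](nc[cH:11]2)[CH3:15])[c:13]([N+:14](=O)[O-])c(n1)CC)Cc1ccccc1`
`c1[c:19]([N+:18]([O-])=O)[c:22]([cH:20]cc1)-[c:17]1[n:21]ccc2C(=O)/C(=N\C)C(=C(O)[c:23]21)Br`

A pyrazine ring and a benzene ring, joined by the single bond C6-C7, form the core of `C(C)C(CC)Nc1n[c:3]([CH3:5])[c:6]([n:8]c1C)-[c:7]1[c:2](Cl)cc(Cl)c[cH:1]1`, compound P. Next to the axis of compound P, C3 bears a methyl group, N8 is bare, C2 bears a chlorine and C1 bears a hydrogen. The pyrazine also carries a secondary amine with a branched pentyl chain and, beside N8, a further methyl group, while the benzene ring holds a further chlorine opposite C7.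

An imidazole ring and a pyrimidine ring meet at the single bond N10-C12 in `CN(c1[n:16][c:12](-[n:10]2[c:9](nc[cH:11]2)[CH3:15])[c:13]([N+:14](=O)[O-])c(n1)CC)Cc1ccccc1`, compound Q. Around N10-C12 of compound Q, C9 bears a methyl group, C11 bears a hydrogen, C13 bears a nitro group and N16 is bare. The pyrimidine also carries an ethyl group beside C13 and an amino nitrogen with a methyl group and a benzyl group.

A pyridine ring fused to a carbocycle, with a benzene ring attached through the single bond C22-C17, makes up `c1[c:19]([N+:18]([O-])=O)[c:22]([cH:20]cc1)-[c:17]1[n:21]ccc2C(=O)/C(=N\C)C(=C(O)[c:23]21)Br`, compound R. Next to the axis of compound R, C23 belongs to a fused ring, N21 is bare, C19 bears a nitro group and C20 bears a hydrogen. The fused carbocycle carries a ketone, a hydroxyl group, a bromine and a methylimino group.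

In each the step is a biaryl-type turn through the plane. How do the barriers of these molecules rank? The structures and energies were computed with OrbMol v2 (a neural network potential).

Take the pyrazine and its benzene ring first. Going through the plane brings C3 of compound P past C1 and N8 past C2. The twist about C6-C7 of compound P reads 0° at the top of the barrier, against about 70° in the starting form and about 70° in the final form. Where C3 of compound P passes C1, H5···H1 closes to 1.96 Å at the top of the barrier.

The imidazole and the pyrimidine come next. At the top of the barrier C9 of compound Q faces N16 and C11 faces C13. In the starting form the twist about N10-C12 of compound Q is about 40°, at the top of the barrier 1°, in the final form about 40°. A turn about C13-N14 of compound Q comes with the motion. Where C9 of compound Q passes N16, the nearest approach is H15···N16 at 2.59 Å.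

The pyridine and the nitro-bearing benzene ring come last. In the flat form of compound R C19 lines up with N21, and C20 with C23. The angle between the two ring planes of compound R reads 17° at the top of the barrier, against about 85° in the starting form and about 85° in the final form. C19-N18 of compound R turns as well on the way. At the top of the barrier, where C19 of compound R meets N21, N18···N21 is down to 2.52 Å.

The scale is gas-phase electronic energy, from the starting minimum. The turn about C6-C7 passes over a saddle point 11.6 kcal/mol above the start for compound P. A single starting conformer stands behind each barrier. The end of compound P lies at 0.1 kcal/mol against the start, which counts as level. The turn about N10-C12 passes over a saddle point 3.9 kcal/mol above the start for compound Q, and the end minus the start of compound Q comes to 0.3 kcal/mol, and the two count as level. The turn about C22-C17 meets a barrier of 16.8 kcal/mol for compound R, and end minus start of compound R is 0.1 kcal/mol, too little to call one the lower.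

The potential imitates ωB97M-V with def2-TZVPD. Every bond in each drawing stays in place from start to end. A single transition state was located per molecule, and others may exist. The drawings also hold groups far from each axis, among them the benzyl group on the pyrimidine and the bromine on the carbocycle. The molecules differ in more than the groups beside the axis. Returning to the question, the barriers stand in this sequence. From the lowest barrier to the highest the order is compound Q, compound P, compound R.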